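`c1(Cl)ncc[cH:4][c:6]1-[c:9]1[c:7]([n:2]o[n+:3]1[O-])-[c:1]1[c:10]([Cl:5])ncc[cH:11]1`

First job is to look at the neighbours of the bond C1-C7 in this furoxan, a five-membered ring with a chloropyridine ring on each of its two carbons: `c1(Cl)ncc[cH:4][c:6]1-[c:9]1[c:7]([n:2]o[n+:3]1[O-])-[c:1]1[c:10]([Cl:5])ncc[cH:11]1`. Of the four atoms beside the axis, C9 bears an aryl ring, N2 is bare, C10 bears a chlorine and C11 bears a hydrogen. The energies and structures were computed with the neural network potential OrbMol v2. Some bookkeeping on the drawing: the five-membered ring holds C7, C9, N2, N3 and a ring oxygen, and N3 carries an extra oxygen outside the ring. In the six-membered ring on C1, C10 lies between C1 and the ring nitrogen, with C11 on the other side of C1. The ring on C6 repeats this pattern, with a chlorine-bearing carbon on one side of C6 and C4, carrying its hydrogen, on the other. The ring on C1 is the one that swings, carried round on C1-C7. The step is a turn about the bond between two aromatic rings, through the plane. Questions to take to the path: which edge of the swinging ring passes which neighbour? How far does the twist run across the three points? What comes nearest to what on the way through? Does the ring on C9 stay put? How tall is the barrier, and do the two ends differ in energy?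

Shape first. At the saddle point C10 faces N2 and C11 faces C9. The twist about C1-C7 moves from about 90° at the start to 5° at the transition state and to about 60° at the end. The torsion angle C10-C1-C7-C9 is 175° in the transition state. Now the geometry around the moving bond. C1-C7 passes from 1.47 Å through 1.48 Å at the saddle to 1.47 Å. The angle C1-C7-C9 is 126° at the start, 128° in the transition state and 126° at the end. Next, the two edges in turn. On the edge where C10 faces N2, the closest contact at the saddle point is Cl5···N2 at 2.87 Å. Where C11 passes C9, the nearest approach is H11···C6 at 2.37 Å. And the neighbouring ring has its own part in this. The group joined through C9-C6 turns as well.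

Now the cost of all this. Barriers count from the starting form, as gas-phase electronic energy, if nothing else is said. The path involves a climb of 5.0 kcal/mol in electronic energy to the saddle point, with 6.0 kcal/mol as the free energy of activation at 298 K (Grimme's treatment of low modes) alongside it. The path was followed from a single starting conformer. Then the bookkeeping across the whole path. End minus start is 0.0 kcal/mol in electronic energy, too little to call one the lower. In free energy at 298 K, the end minus the start is 0.3 kcal/mol. The potential imitates ωB97M-V/def2-TZVPD. Note to self: every bond stays intact from start to end, and the two forms differ in how the rings are turned. A second flat form, C10 beside C9, was left out.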